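The forecaster had the structures, the bonds that change, the level and the medium. It had nothing from the calculation: no energy, no length, no bond order. I start from the same place. Here is the step as drawn: `C1CC1[N+:4](=[CH2:8])[O-:6].CC(C)C[C:5]#[CH:1]>>CC(C)C[C:5]1=[CH:1][CH2:8][N:4](C2CC2)[O:6]1`.

The step drawn here, read from left to right, is a 1,3-dipolar cycloaddition of a nitrone to an alkyne.

Partner A is `[CH2:8]=[N+:4]([O-:6])C1CC1`, which bears N4, O6 and C8, and partner B is `[CH:1]#[C:5]CC(C)C`, which bears C1 and C5.

I read partner A atom by atom. N4 carries the formal plus charge. It is bonded to the cyclopropyl ring, to O6 and to the methylene end C8. O6 carries the formal minus charge. C8 is double-bonded to N4. That much is settled.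

Now partner B. C1 is the terminal alkyne carbon and bears one hydrogen. C5 is the internal alkyne carbon and bears the isobutyl group. C1-C5 is the triple bond.

Next, what the drawing demands. Two bonds form: C8-C1 and O6-C5. C8-N4 drops to a single bond. C1-C5 is double in the product. The isobutyl group stays on C5. The cyclopropyl ring stays on N4. At the transition state the reacting atoms form a ring of five atoms. I commit to that reading and move on.

Now I follow the forecaster. The forecaster reasoned that the climb should be demanding. It argued that partner B would offer no conjugating group to polarize the alkyne. It thought the alkyl group would donate only weakly. The forecaster guessed one value for the barrier above the complex of the two partners.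

The forming bonds came next. It pictured both of them as still extended at the transition state. It reasoned, mistakenly, that C8 would be the more nucleophilic end toward the terminal carbon C1; a nitrone's more nucleophilic end is the oxygen. It expected C8-C1 to be the shorter contact. It expected O6-C5 to be the longer contact, because the substituted carbon C5 should be less accessible to the oxygen. It guessed one distance for each bond. It reasoned that the alkyne would have only partly bent. It concluded that the transition state would lie early.

That is the forecast. I turn to the calculation, and its ground rules come first. Here the level is ωB97X-D/def2-TZVP//B3LYP-D3(BJ)/def2-SVP in the gas phase, energies are told in electronic energy with zero-point energy and a barrier is measured from the complex of the two partners, save where something else is named.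

I start with the height of the climb. An opening figure is an 8.7 kcal/mol barrier in electronic energy above the separated molecules at B3LYP-D3(BJ)/def2-SVP in the gas phase. Next comes a 20.9 kcal/mol barrier in electronic energy with zero-point energy above the complex of the two partners at ωB97X-D/def2-TZVP//B3LYP-D3(BJ)/def2-SVP in the gas phase. The blind forecast of 19.0 kcal/mol for the barrier in electronic energy with zero-point energy above the complex of the two partners at ωB97X-D/def2-TZVP//B3LYP-D3(BJ)/def2-SVP in the gas phase was 1.9 kcal/mol too low, which counts as a hit.

For the whole step the calculation has a -37.8 kcal/mol reaction energy in electronic energy with zero-point energy between the minima at the two ends of the path at ωB97X-D/def2-TZVP//B3LYP-D3(BJ)/def2-SVP in the gas phase.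

What does each partner pay at the saddle point? Partner A pays an electronic distortion energy of partner A of 12.3 kcal/mol at B3LYP-D3(BJ)/def2-SVP in the gas phase. Partner B pays an electronic distortion energy of partner B of 9.7 kcal/mol at B3LYP-D3(BJ)/def2-SVP in the gas phase. Beside these stands an electronic interaction energy of -13.2 kcal/mol between the two distorted partners at the transition state at B3LYP-D3(BJ)/def2-SVP in the gas phase.

The frontier orbitals come next. The gap from the HOMO of partner B to the LUMO of partner A at B3LYP-D3(BJ)/def2-SVP, 6.5 eV, is smaller than the gap from the HOMO of partner A to the LUMO of partner B at B3LYP-D3(BJ)/def2-SVP, 7.2 eV.

How many stages does the path have? The path has a single stage.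

Now the forming bonds, one at a time. The optimised structure has a C8-C1 distance of 2.13 Å at the transition state. The forecast of 2.20 Å for C8-C1 was 0.07 Å too long, which counts as a hit.

I take the carbon-oxygen contact now. The same structure has an O6-C5 distance of 2.20 Å. The forecast of 2.35 Å for O6-C5 was 0.15 Å too long, which counts as a hit.

For comparison, the path ends with a C8-C1 distance of 1.51 Å at the product end of the path and an O6-C5 distance of 1.37 Å.

One convention comes before I weigh the bonds: bond orders are Wiberg bond orders in the IAO basis and charges are IAO charges, at B3LYP-D3(BJ)/def2-SVP.

How far have the bonds come? The saddle point has C8-C1 with a bond order of 0.38 at the transition state and O6-C5 with a bond order of 0.27. Beside them stand C8-N4 with a bond order of 1.38, C1-C5 with a bond order of 2.48 and N4-O6 with a bond order of 1.23.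

Now the same question as a share of the whole change. C8-C1 has covered 37% of the way to its product bond order, and O6-C5 has covered 26% of the way to its product bond order. On average the two forming bonds stand at 32% of their change in bond order. The forming pair carries a synchronicity of 0.83 at the transition state.

The blind forecast that the transition state would be early holds: the transition state is early.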